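The question is how the step `O=[C:5]1[CH:1]=[C:2](C(F)(F)F)[C@@H:9]1c1ccoc1>>O=[C:5]=[CH:1]/[C:2](C(F)(F)F)=[CH:9]/c1ccoc1` runs along its path: where its transition state lies, in how many stages its bonds change and how high its barrier is.

C5-C9 breaks, and no bond has to be made between atoms that stand apart in the reactant. The other three changes are changes of order. C5-C1 rises to a double bond. C2-C9 rises to a double bond. C1-C2 drops to a single bond.

The structures show where these bonds sit. The reactant `O=[C:5]1[CH:1]=[C:2](C(F)(F)F)[C@@H:9]1c1ccoc1` holds a four-membered ring with a carbonyl group in it. Going round that ring, C5 is the carbonyl carbon, bonded to C1 and C9. C1 carries a hydrogen and is doubly bonded to C2. C2 bears the trifluoromethyl group and is singly bonded to C9. C9 bears a hydrogen and the furan ring, and it closes the ring back to C5. In the product `O=[C:5]=[CH:1]/[C:2](=[CH:9]/c1ccoc1)C(F)(F)F` the same four carbons form an open chain in the order C5, C1, C2, C9. C5 now has its oxygen at one side and C1 at the other, each joined by a double bond. The trifluoromethyl group stays on C2 and the furan ring stays on C9, and no bond to either group stands among those that change.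

As drawn, from left to right, this step is an electrocyclic ring opening of a cyclobutenone to a vinylketene.

Three matters are open. Where on the path does the transition state lie? In how many stages do the bonds change? How high is the barrier, and how do the two ends of the path compare in energy?

What follows is electronic energy at B3LYP-D3(BJ)/def2-SVP in the gas phase wherever nothing else is named, with each barrier counted from the minimum at the reactant end of the path. By bond order is meant the Wiberg bond order in the IAO basis.

The atoms to look at along the path are C5 and C9, the pair that has to come apart. 1% into the stretch of the path in which the bonds change, the electronic energy at B3LYP-D3(BJ)/def2-SVP in the gas phase stands at 7.4 kcal/mol above the minimum at the reactant end of the path; C5-C9 is 1.65 Å long (bond order 0.84).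

Further along, at what point of the path has the C5-C9 bond reached its midpoint? C5-C9 is half changed at 53% of the stretch of the path in which the bonds change.

And how many stages does the calculation find for the whole set of bond changes? Along the path the bonds change in one stage.

Where, then, is the transition state? The transition state comes at 56% of the stretch of the path in which the bonds change, and judged by how far the bond changes have come, the transition state is central.

At this saddle point the same pair of atoms is again the thing to look at. 56% into the stretch of the path in which the bonds change, the electronic energy at B3LYP-D3(BJ)/def2-SVP in the gas phase stands at 19.6 kcal/mol above the minimum at the reactant end of the path; C5-C9 is 2.09 Å long (bond order 0.42).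

Now the height of the climb. The step has a barrier in electronic energy above the minimum at the reactant end of the path at B3LYP-D3(BJ)/def2-SVP in the gas phase that comes to 19.6 kcal/mol. Beside it stands a barrier in electronic energy above the minimum at the reactant end of the path at ωB97M-V/def2-TZVP//B3LYP-D3(BJ)/def2-SVP in the gas phase that comes to 24.3 kcal/mol.

Beyond the saddle point, C5 and C9 are the atoms to look at once more. 74% into the stretch of the path in which the bonds change, the electronic energy at B3LYP-D3(BJ)/def2-SVP in the gas phase stands at 15.5 kcal/mol above the minimum at the reactant end of the path; C5-C9 is 2.26 Å long (bond order 0.21). At 74% of that stretch the path is not yet at its end: the energy there lies 22.5 kcal/mol above the minimum at the product end of the path. The step has a reaction energy of -7.0 kcal/mol in electronic energy between the minima at the two ends of the path at B3LYP-D3(BJ)/def2-SVP in the gas phase.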